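The same two molecules start both paths: `C[C:4]#[N+:2][S-:3]` and `c1coc([CH:9]=[O:6])n1`. What differs is how their ends pair up. I read the dipole now. It is a chain of C4, N2 and S3, with a methyl group on C4, a formal plus charge on N2 and a formal minus charge on S3. The ends of that chain are C4 and S3. Now the aldehyde. It has an oxazole ring carrying C9, and C9 is double-bonded to O6. The two ends on this side are C9 and O6. Two ends meet two ends, and there are two ways to pair them.

Here is one pairing: `C[C:4]#[N+:2][S-:3].c1coc([CH:9]=[O:6])n1>>C[C:4]1=[N:2][S:3][O:6][C@H:9]1c1ncco1`. The carbon to dipole carbon path: this way round is one of two ways in which these two partners could add; calculation alone does not settle which way such partners take in an experiment. On this path C4-C9 forms and S3-O6 forms. The ring closes to `CC1=NSO[C@H]1c1ncco1`.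

Here is the other pairing: `C[C:4]#[N+:2][S-:3].c1coc([CH:9]=[O:6])n1>>C[C:4]1=[N:2][S:3][C@H:9](c2ncco2)[O:6]1`. On this path C4-O6 forms and S3-C9 forms. The ring closes to `C[C:4]1=[N:2][S:3][C@H:9](c2ncco2)[O:6]1`. I count the ring atoms in both drawn products and get five each time. The rest of the change is shared. C4-N2 drops to a double bond. C9-O6 drops to a single bond. The fork lies in the partner each dipole end takes.

Three questions stand open. How far have the new bonds come at each transition state? How high does each transition state stand? And where do the two transition states differ?

I begin with the bonds, and I fix my terms: by bond order is meant the Wiberg bond order in the IAO basis, by charge the IAO charge, at B3LYP-D3(BJ)/def2-SVP. Back to the pairing of C4 with C9. C4-C9 has covered 47% of the way to its product bond order at the transition state of the carbon to dipole carbon path. The other new bond on that path is S3-O6. S3-O6 has covered 36% of the way to its product bond order. Where does that place the saddle point along the path? The transition state of the carbon to dipole carbon path is central.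

Now I cross the fork to the pairing of C4 with O6. C4-O6 has covered 31% of the way to its product bond order at the transition state of the carbon to dipole sulfur path. Its partner bond is S3-C9. S3-C9 has covered 36% of the way to its product bond order. And the place of this saddle point? The transition state of the carbon to dipole sulfur path is early.

Next comes the energy of the two saddle points. The level here is ωB97M-V/def2-TZVP//B3LYP-D3(BJ)/def2-SVP in the gas phase and the kind of energy electronic energy, save where another is named; a barrier is measured from the separated molecules. I set the two paths side by side. From the carbon to dipole sulfur path to the carbon to dipole carbon path the barrier in electronic energy above the separated molecules at ωB97M-V/def2-TZVP//B3LYP-D3(BJ)/def2-SVP in the gas phase goes up by 13.4 kcal/mol, from 0.9 kcal/mol to 14.3 kcal/mol. With that gap in hand, the verdict comes: the carbon to dipole sulfur path is favoured over the carbon to dipole carbon path, of the paths computed. I look at the same pair once again. The barrier in electronic energy above the separated molecules at B3LYP-D3(BJ)/def2-SVP in the gas phase on the carbon to dipole sulfur path, -1.7 kcal/mol, is lower than that on the carbon to dipole carbon path, 10.6 kcal/mol.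

What about the two products? The reaction energy in electronic energy between the separate, relaxed molecules of the two sides at ωB97M-V/def2-TZVP//B3LYP-D3(BJ)/def2-SVP in the gas phase on the carbon to dipole carbon path, -25.6 kcal/mol, is higher than that on the carbon to dipole sulfur path, -40.8 kcal/mol. I note that pair and go back to the saddle points.

What sets them apart? I take one atom at a time. I start at S3, the sulfur end of the dipole. The charge on S3 at the transition state of the carbon to dipole sulfur path, -0.01 e, is more negative than that at the transition state of the carbon to dipole carbon path, 0.26 e. O6 and C9 are next, the two aldehyde atoms. One pairing shows a charge of -0.44 e on O6 at the transition state of the carbon to dipole carbon path, along with a charge of 0.11 e on C9. The rival pairing shows a charge of -0.41 e on O6 at the transition state of the carbon to dipole sulfur path, along with a charge of 0.15 e on C9. That leaves C4, the carbon end of the dipole. The charge on C4 at the transition state of the carbon to dipole carbon path, 0.13 e, is more negative than that at the transition state of the carbon to dipole sulfur path, 0.27 e. Does the charge on C4 go along with the barrier here? In this pair the lower barrier in electronic energy above the separated molecules at ωB97M-V/def2-TZVP//B3LYP-D3(BJ)/def2-SVP in the gas phase goes with the more positive charge on C4 at the transition state.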